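How much of the new ring is actually in place at the top of the climb, and what does that climb cost? Here is the step as drawn: `[CH2:9]=[N+:7]=[N-:2].COC[C:4](C(C)(C)C)=[S:3]>>COC[C@:4]1(C(C)(C)C)[N:2]=[N:7][CH2:9][S:3]1`. The step drawn here, read from left to right, is a 1,3-dipolar cycloaddition of a diazo compound to a thiocarbonyl group. Partner A is `[CH2:9]=[N+:7]=[N-:2]`, which bears N2, N7 and C9, and partner B is `COC[C:4](=[S:3])C(C)(C)C`, which bears S3 and C4.

Start with the drawing, as you would at the hood. C9 ends up bonded to S3 and N2 ends up bonded to C4, so a ring of five atoms closes through C4, N2, N7, C9 and S3. Two bonds form, C9-S3 and N2-C4. S3-C4 drops to a single bond, and so does C9-N7, while N7-N2 is drawn double on both sides. C4 carries a tert-butyl group and a methoxymethyl group; C9 is a methylene end with two hydrogens. That leaves some plain questions. How far has each new bond come at the top? Which partner hands over electrons? What does it cost to bend each partner into shape?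

The optimised structure at the top of the climb has 2.45 Å for C9-S3 and 2.30 Å for N2-C4 at the transition state. The ring that comes out has C9-S3 at 1.83 Å at the product end of the path and N2-C4 at 1.48 Å. Bond orders come in here: by bond order is meant the Wiberg bond order in the IAO basis, by charge the IAO charge, at B3LYP-D3(BJ)/def2-SVP. C9-S3 has covered 32% of the way to its product bond order at the transition state, and N2-C4 has covered 27% of the way to its product bond order. The bonds already present in the partners show S3-C4 with a bond order of 1.53, C9-N7 with a bond order of 1.35 and N7-N2 with a bond order of 2.28. Placing this point on the path, the path runs in one stage, and the transition state is early.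

Now the electrons. Partner A has given up 0.16 e of charge at the transition state, and partner B has taken up 0.16 e of charge at the transition state.

Next comes the bill for reshaping the two molecules. Here the level is ωB97M-V/def2-TZVP//B3LYP-D3(BJ)/def2-SVP in the gas phase, energies are told in electronic energy and a barrier is measured from the complex of the two partners, save where something else is named. The electronic distortion energy of partner A at B3LYP-D3(BJ)/def2-SVP in the gas phase, 13.5 kcal/mol, is larger than that of partner B, 4.2 kcal/mol. Against that cost stands an electronic interaction energy of -18.0 kcal/mol between the two distorted partners at the transition state at B3LYP-D3(BJ)/def2-SVP in the gas phase.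

So how high is the climb itself? The calculation puts it at a barrier of 7.7 kcal/mol at ωB97M-V/def2-TZVP//B3LYP-D3(BJ)/def2-SVP in the gas phase, in electronic energy, above the complex of the two partners. And where does the step end? The closed ring lies at the end of the path, with a -31.5 kcal/mol reaction energy at ωB97M-V/def2-TZVP//B3LYP-D3(BJ)/def2-SVP in the gas phase, in electronic energy, between the minima at the two ends of the path.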